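`O=C(O)c1ccc(/C=[CH:3]\[c:4]2c(-c3cc[nH]c3)o[n:6][c:2]2-[c:8]2[c:1](Cl)ccc[c:9]2C(F)(F)[F:5])cc1` is molecule A, the first of the set you asked about. Start at the carboxylic acid and walk along the benzene ring to the alkene, whose outer carbon, C3, joins C4 of an isoxazole ring. That ring also carries a pyrrole ring, and its C2 holds C8 of a second benzene ring. The bond C2-C8 is the axis of this walk. Next to the axis of molecule A, C4 bears an alkene or imine carbon, N6 is bare, C1 bears a chlorine and C9 bears a trifluoromethyl group. In the flat form of molecule A C4 lines up with C9, and N6 with C1. The source of energies and structures is a neural network potential named OrbMol v2.

Next comes `COc1ccc(NC2=NC(=O)/C(=[CH:13]/[c:18]3cn(-c4ccccc4)[n:16][c:11]3-[c:12]3[cH:10]ccc[c:17]3Cl)S2)c(OC)c1`, molecule B. Begin at the benzene ring with its pair of methoxy groups, and pass through an amino nitrogen into a thiazolone ring. An exocyclic alkene leaves that ring and ends at C13. The bond C13-C18 enters a pyrazole ring with a phenyl group on one nitrogen, and C11-C12 leads from that ring out to a chlorine-bearing benzene ring. Of the four atoms beside the axis of molecule B, N16 is bare, C18 bears an alkene or imine carbon, C10 bears a hydrogen and C17 bears a chlorine. Going through the plane brings C18 of molecule B past C10 and N16 past C17.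

Last is `CC(C)(O)c1c[c:23](-[c:26]2ccc(-c3cccc(S(C)(=O)=O)c3)s2)[n:22](-[c:24]2[c:20](Cl)ccc[cH:25]2)[n:21]1`, molecule C. Begin at the methylsulfonyl group on its benzene ring, cross a thiophene ring to C26, and step over C23-C26 onto a pyrazole ring. A carbon holding a hydroxy group and a pair of methyl groups sits on that ring as well. From N22, the bond N22-C24 reaches a chlorine-bearing benzene ring. Next to the axis of molecule C, C23 bears an aryl ring, N21 is bare, C20 bears a chlorine and C25 bears a hydrogen. At the transition state C23 of molecule C faces C25 and N21 faces C20.

In each the step is the passage of two joined aromatic rings through one plane. How do the barriers rank? Before the energies, follow the angle at each axis and the neighbouring groups that travel with it.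

The twist about C2-C8 of molecule A goes from about 65° in the form it leaves to 9° at the saddle and to about 75° in the form it reaches. A turn about C3-C4 of molecule A comes with the motion. At the saddle point, where C4 of molecule A meets C9, H3···F5 is down to 2.41 Å.

The angle between the two ring planes of molecule B reads 9° in the transition state, against about 60° in the form it leaves and about 55° in the form it reaches. The group joined through C13-C18 of molecule B turns as well. Where C18 of molecule B passes C10, the nearest approach is H13···H10 at 1.97 Å.

The twist of one ring against the other of molecule C is about 80° in the form it leaves, 1° in the transition state and about 80° in the form it reaches. The group joined through C23-C26 of molecule C turns as well. Where C23 of molecule C passes C25, C26···H25 closes to 2.21 Å in the transition structure.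

The potential approximates ωB97M-V/def2-TZVPD. Now we can put energies on these motions. Numbers mean gas-phase electronic energy, counted from the starting minimum. The calculation finds a barrier of 29.8 kcal/mol for molecule A and a climb of 6.7 kcal/mol to the saddle point for molecule B. The set closes with a saddle point 12.1 kcal/mol above the start for molecule C. Each barrier comes from one starting conformer only. The end of molecule A lies 2.6 kcal/mol above the start. End minus start of molecule B is 0.6 kcal/mol, too little to call one the lower. The end minus the start of molecule C comes to 0.7 kcal/mol, and the two count as level. Each molecule has one located transition state here, and more may exist. Here is the ranking you asked for. From the lowest barrier to the highest the order is molecule B, molecule C, molecule A. Keep each whole drawing in view as you read that order, from the far end of the walk to the axis. These molecules differ in more than the groups beside the axis.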